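`N#CC[N:6]=[N+:2]=[N-:9].C[C:4](C)=[CH2:3]>>C[C:4]1(C)[N:9]=[N:2][N:6](CC#N)[CH2:3]1`

`N#CC[N:6]=[N+:2]=[N-:9].C[C:4](C=O)=[CH2:3]>>C[C@:4]1(C=O)[N:9]=[N:2][N:6](CC#N)[CH2:3]1`

Read from left to right, both reactions drawn here are of one class: each is a 1,3-dipolar cycloaddition of an azide to an alkene.

A single group separates the two reactions: C4 bears a formyl group in the formyl member where it bears a methyl group in the methyl member. The azide in both is cyanomethyl azide, a chain of three nitrogen atoms, N6, N2 and N9, with the cyanomethyl group on N6. The alkene in both has an unsubstituted methylene end, C3, double-bonded to C4, and C4 also carries one methyl group common to the two. The methyl member's alkene is isobutene, the formyl member's methacrolein. In both reactions two bonds form: N6-C3 and N9-C4. No bond breaks as drawn. N6-N2 drops to a single bond, and C3-C4 drops to a single bond. The changed group stands directly on C4, an atom that takes up a new bond, and its carbon-oxygen double bond stays as drawn. Each product is a five-membered ring of N6, N2, N9, C4 and C3, with a double bond between N2 and N9. C4 carries two methyl groups in the methyl member's product, and a methyl and a formyl group in the formyl member's product, where it is a stereocentre.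

The barriers are given in electronic energy, in the gas phase; the two barriers have the same kind of zero: the separated molecules; two barriers that lie 1.0 kcal/mol or less apart count as too close to call; each structure is the one optimised at B3LYP-D3(BJ)/def2-SVP, whatever the level of its energy. The methyl member's barrier stands at 13.2 kcal/mol and the formyl member's at 12.1 kcal/mol at B3LYP-D3(BJ)/def2-SVP; the gap is 1.1 kcal/mol, and the lower barrier is the formyl member's. At ωB97M-V/def2-TZVP the barrier is 19.4 kcal/mol for the methyl member and 18.5 kcal/mol for the formyl member; at 0.9 kcal/mol apart the two are too close to call. The barriers move by +6.2 kcal/mol for the methyl member and by +6.4 kcal/mol for the formyl member between B3LYP-D3(BJ)/def2-SVP and ωB97M-V/def2-TZVP; the gap between the two, counted as the formyl member's barrier less the methyl member's, changes from -1.1 kcal/mol to -0.9 kcal/mol, by 0.2 kcal/mol. For the 490 pairs counted in this class, which 505 reactions make up, the median size of a barrier's move is 6.2 kcal/mol, that of a gap's move 0.4 kcal/mol; 0.8 kcal/mol or less is the move of eight gaps in ten; 278 of the pairs have a gap that is called at B3LYP-D3(BJ)/def2-SVP: at ωB97M-V/def2-TZVP the order is kept in 240 of these, turned round in none and too close to call in 38; the count takes in this pair too. With a further pair of the class in view, the gap at ωB97M-V/def2-TZVP is estimated as the gap at B3LYP-D3(BJ)/def2-SVP, plus or minus 0.8 kcal/mol in eight cases of ten; against a gap's 0.4 kcal/mol, a barrier's own median move is 6.2 kcal/mol: twice as much or more; how true either level is lies outside these numbers. Worked on this pair: a move of 0.2 kcal/mol, within the allowance of 0.8 kcal/mol; the pair's order, called at B3LYP-D3(BJ)/def2-SVP, comes too close to call at ωB97M-V/def2-TZVP.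

How often such an estimate holds was counted on some computed cases of the class; for further cases it may hold less often.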